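Here is the step: `[Rh+2:2]<-1<-2<-3<-4(<-[c-]5(C)[c]1(C)[c]4([c]2(C)[c]53C)C)([O:5]C(C(C)(C)C)=[O:4])<-[n:3]1c(ncc(c1NN1C(=O)C(=CC1=O)C)C(=O)OCC)-c1[cH:6]sc(C)n1>>[Rh+2:2]<-1<-2<-3<-45(<-[c]6(C)[c]4([c]3(C)[c]1(C)[c-]26C)C)(<-[O:5]=C([OH:4])C(C)(C)C)<-[n:3]1c(c(cnc1-c1[c:6]5sc(C)n1)C(OCC)=O)NN1C(=O)C(=CC1=O)C`. I start at the methyl group on the five-membered imide ring. I follow that ring's nitrogen to a second nitrogen, and on to a pyrimidine ring with an ethyl ester. N3 of the pyrimidine stands beside the carbon bearing a thiazole ring. That thiazole carries a methyl group and C6, which sits beside sulfur and holds H6. I reach Rh2 through N3. An arrow in the drawing marks a ligand atom that lends electrons to the metal, and neighbouring carbons with arrows are held side-on as one unit. At the start Rh2 bears pentamethylcyclopentadienyl and pivalate. O5 is the pivalate oxygen on Rh2, and O4 is its partner. In the drawing Rh2-C6 and H6-O4 form while C6-H6 breaks. The step is a carbon-hydrogen cleavage at rhodium in which a bound carboxylate takes the hydrogen. I count Rh2, N3 and C6 in one five-membered ring at the end. The energies and geometries come from OrbMol v2, which is a neural network potential. The drawing leaves it out, but at the start C6 is in contact with Rh2.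

The forecast came blind: the forecaster had the drawing, the kind of step and a note on the starting form, and no number. It took the metal for a cationic rhodium centre with an electron-rich ring, and reckoned that N3 held the substrate well enough for a five-membered metallacycle to close with little strain. It saw the pivalate already held through O5 alone, with O4 free, strongly basic and pointing towards H6, and judged the costly work of opening a chelate and bringing in the carbon largely paid for in the reference form. It thought C6, the thiazole carbon next to sulfur, electron-rich and fairly acidic, found the tert-butyl group a mild help to the basicity of the carboxylate and no hindrance to a six-membered transfer, and settled on a low barrier. For the saddle point it pictured concerted metalation, with the metal-carbon bond nearly formed, the carbon-hydrogen bond stretched and the proton roughly midway to O4. For the energy change it weighed a strong bond from rhodium to the heteroaryl carbon against an anionic oxygen donor turning into a weaker neutral acid donor, still held through O5 with a possible weak contact from O4-H6. These effects nearly cancelled in its view, and it called the step slightly downhill.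

Now the calculation. I follow the new metal-carbon contact first. Rh2-C6 is 2.57 Å in the first minimum, 2.23 Å at the saddle point and 2.02 Å in the second minimum. On Rh2-C6 at the saddle point the forecaster said 2.20 Å, which is 0.03 Å too short. Then I go to the hydrogen. C6-H6 is 1.09 Å in the first minimum and 1.35 Å in the transition structure. For C6-H6 at the saddle point the forecast was 1.33 Å, 0.02 Å too short. At the transition state H6-O4 is 1.26 Å, in the second minimum 0.98 Å. The angle C6-H6-O4 measures 168° at the saddle. I look around the metal next. At the saddle point Rh2-O5 reads 2.12 Å; it is 2.07 Å in the first minimum and 2.16 Å in the second minimum. Rh2-N3 measures 2.21 Å in the transition state, against 2.21 Å in the first minimum and 2.22 Å in the second minimum. The angle O5-Rh2-C6 is 90° in the transition state. The angle N3-Rh2-C6 goes from 74° at the transition state to 76° in the second minimum. Then I turn to the energies. OrbMol v2 aims to copy ωB97M-V/def2-TZVPD; a small network taught at this level on similar steps corrected the electronic energies. The system holds one positive charge, with no counterion. The zero is the first minimum, with gas-phase electronic energy. I read an activation barrier of 9.7 kcal/mol. A single initial conformer stands behind the barrier. The guess for the barrier, 10.0 kcal/mol, was 0.3 kcal/mol too high. The barrier starts from the form with one free carboxylate arm, not from the chelate. Electronic energies hold no zero-point energy, while a hydrogen moves in this step. Counted from the start, the final form is 6.4 kcal/mol lower. For the end minus the start the guess stood at -2.0 kcal/mol, 4.4 kcal/mol too high. The second minimum faces a barrier of 16.1 kcal/mol for the way back. The earlier and later steps of the cycle were left out.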